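Notes to self on the rearrangement `CO[C:2](=[CH2:3])[O:8][CH2:1][C:6](c1cccc(C#N)c1)=[CH2:5]>>CO[C:2]([CH2:3][CH2:5][C:6](c1cccc(C#N)c1)=[CH2:1])=[O:8]`. The forecaster could see the two drawn structures, the bonds that change, and the level and medium asked for. It saw no geometry, no energy and no bond order from the calculation.

What the drawing says. The reactant `[CH2:3]=[C:2](OC)[O:8][CH2:1][C:6](=[CH2:5])c1cccc(C#N)c1` has a methoxy group on C2, and C2 is doubly bonded to the methylene C3 and singly bonded to O8. O8 carries the methylene C1. C1 is attached to C6, which bears the cyano-substituted aryl ring and the methylene C5. In the product `[CH2:1]=[C:6]([CH2:5][CH2:3][C:2](=[O:8])OC)c1cccc(C#N)c1` C3-C5 is a new bond. O8-C1 is lost. C2-O8 rises to a double bond, which gives the methyl ester group, and C1-C6 rises to a double bond. C3-C2 drops to a single bond, and C6-C5 drops to a single bond. The reacting atoms C3, C2, O8, C1, C6 and C5 make a ring of six atoms at the transition state, a chair.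

Now the forecast. The forecaster reasoned that the methoxy group on C2 would support positive character growing on C2 as the carbon-oxygen bond stretches. It reasoned that forming an ester should make the step strongly exothermic. The forecaster thought the aryl group on C6 would change the barrier only slightly, and it thought the remote cyano group would leave it nearly untouched. On the whole the barrier was expected to lie below that of an allyl vinyl ether without substituents. The forecaster pictured both changing bonds as still long at the saddle point, so it expected a reactant-like, early transition state.

On to the calculation, geometry before energy. As a check on the path, the path has a single stage, and the saddle point has a single imaginary frequency of 527i cm-1. The optimised saddle point has C3-C5 measuring 2.38 Å at the transition state. For this distance, the forecast of 2.30 Å for C3-C5 came out 0.08 Å too short, which counts as a hit. The other changing bond appears as O8-C1 measuring 1.81 Å, against O8-C1 measuring 1.44 Å at the reactant end of the path. The blind forecast of 2.00 Å for O8-C1 at the transition state came out 0.19 Å too long.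

How far along are the bonds? A convention to remember: by bond order is meant the Wiberg bond order in the IAO basis, by charge the IAO charge, at B3LYP-D3(BJ)/def2-SVP. In these terms C3-C5 stands at 30% of its change in bond order at the transition state, and O8-C1 stands at 43% of its change in bond order. Over the pair, on average the two forming and breaking bonds stand at 36% of their change in bond order. As to where the saddle point sits, the blind forecast that the transition state would be early holds: the transition state is early.

Energies at the end. Convention for these notes: what follows is electronic energy at ωB97M-V/def2-TZVP on geometries from B3LYP-D3(BJ)/def2-SVP in the gas phase wherever nothing else is named, with each barrier counted from the reactant at its lowest located minimum. The step as a whole comes with a reaction energy of -37.0 kcal/mol in electronic energy between the separate, relaxed molecules of the two sides at ωB97M-V/def2-TZVP//B3LYP-D3(BJ)/def2-SVP in the gas phase. A continuum check: going from the gas phase to the SMD (solvation model based on density) continuum model of toluene at B3LYP-D3(BJ)/def2-SVP, in electronic energy, moves the barrier, counted from the reactant at its lowest located minimum, by 0.5 kcal/mol, which counts as about the same. The climb to the chair is a 22.7 kcal/mol barrier in electronic energy above the reactant at its lowest located minimum at ωB97M-V/def2-TZVP//B3LYP-D3(BJ)/def2-SVP in the gas phase. Regarding that number, the blind forecast of 24.0 kcal/mol for the barrier in electronic energy above the reactant at its lowest located minimum at ωB97M-V/def2-TZVP//B3LYP-D3(BJ)/def2-SVP in the gas phase came out 1.3 kcal/mol too high, which counts as a hit.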